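Question: how does `[H]/N=C(/C/C(CO)=N\[H])C(=O)O` split off formaldehyde and close a three-membered ring, in what sequence do the bonds change, and how high is the barrier?

Start from the structure as drawn, `[H]/N=[C:9](\C/[C:7](C(=O)O)=[N:8]/[H])[CH2:6][OH:4]`. C9 is an imine carbon that carries a hydroxymethyl group, made up of C6, O4 and H4. A methylene group links C9 to C7. C7 is a second imine carbon, doubly bonded to N8, and it bears the carboxylic acid group. The products are `[O:4]=[CH2:6]` and `[H]/N=[C:9]1\C[C:7]1(C(=O)O)[NH2:8]`. Four bonds are redrawn: O4-H4 breaks, N8-H4 forms, C6-C9 breaks, C7-C9 forms. In the drawn structures C6-O4 rises to a double bond and C7-N8 drops to a single bond. The new three-membered ring holds C9, the methylene carbon and C7. The reacting atoms H4, O4, C6, C9, C7 and N8 make up a ring of six atoms at the transition state.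

What would one expect from the structures alone? The forecaster reasoned that the hydroxyl proton would move toward N8 at the outset and leave O4 alkoxide-like. It reasoned that O4 would then push electron density into C6 and so drive the cleavage of the bond to C9. The forecaster thought that C9 would become nucleophilic only through that cleavage, and that protonation of N8 would make C7 electrophilic. Ring closure was therefore expected to come after the cleavage. The path should then run in two stages through a single transition state, in the forecaster's view: proton shift and fragmentation, then closure. The forecaster judged that building the small ring would be the demanding part, so that the transition state should be late. For the height, the forecaster argued that cutting a carbon-carbon single bond along with a hydrogen shift, with no catalyst and with partial charge separation, should be costly.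

Now follow the path. Two conventions are needed: energies are given in electronic energy at B3LYP-D3(BJ)/def2-SVP in the gas phase, unless something else is named, and a barrier is counted from the minimum at the reactant end of the path; and by bond order is meant the Wiberg bond order in the IAO basis, by charge the IAO charge. Near the start of the stretch, look at where H4 stands between O4 and N8 and at the distance between the two imine carbons: 1% into the stretch of the path in which the bonds change, the electronic energy at B3LYP-D3(BJ)/def2-SVP in the gas phase stands at 15.2 kcal/mol above the minimum at the reactant end of the path; C7-C9 is 2.25 Å long (bond order 0.04), N8-H4 is 1.62 Å long (0.15), C6-C9 is 1.57 Å long (0.96), O4-H4 is 0.98 Å long (0.73). The next thing to look at is the same four bonds at the middle of the stretch, the two bonds to H4 above all: 50% into that stretch the energy stands at 66.5 kcal/mol; C7-C9 is 1.97 Å long (bond order 0.29), N8-H4 is 1.08 Å long (0.69), C6-C9 is 1.99 Å long (0.54), O4-H4 is 1.51 Å long (0.19).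

Where does the transition state lie? The calculation gives this location: the transition state comes at 60% of the stretch of the path in which the bonds change. On the position: the blind forecast that the transition state would be late holds: judged by how far the bond changes have come, the transition state is late.

Do the bonds change one after the other? For the proton and the ring closure, along the path O4-H4 changes before C7-C9. On the two carbon-carbon bonds: the blind forecast that C6-C9 would change before C7-C9 along the path has the numbers leaning in its favour: they put C6-C9 ahead, though not by enough on every measure for a firm call. On the shape of the path: the forecast that the path would run in two stages does not hold: the path runs in one stage.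

How high is the barrier? On the path itself the calculation gives a barrier of 68.3 kcal/mol in electronic energy above the minimum at the reactant end of the path at B3LYP-D3(BJ)/def2-SVP in the gas phase. A single-point energy on the same geometries gives a barrier of 76.7 kcal/mol in electronic energy above the minimum at the reactant end of the path at ωB97M-V/def2-TZVP//B3LYP-D3(BJ)/def2-SVP in the gas phase. On the height: the blind forecast of 44.0 kcal/mol for the barrier in electronic energy above the minimum at the reactant end of the path at B3LYP-D3(BJ)/def2-SVP in the gas phase came out 24.3 kcal/mol too low.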